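Start with the drawing: `CO[c:2]1[cH:5][cH:6]o[cH:9]1.Fc1ccc(C[CH:3]=[O:8])cc1>>CO[C:2]1=[CH:5][C@@H:6]2O[C@H:9]1[C@H:3](Cc1ccc(F)cc1)[O:8]2`. On the ring, a methoxy group sits on C2, and C2 is bonded to C5 and to C9. C6 and C9 are the two ring carbons bonded to the ring oxygen, and each carries a hydrogen. On the aldehyde, C3 is the carbonyl carbon, double-bonded to O8, and it carries a hydrogen and a fluorobenzyl group. C9-C3 and C6-O8 are the new bonds, so C3 and O8 bridge the ring between C9 and C6. C2-C5 rises to a double bond, while C9-C2, C5-C6 and C3-O8 each drop to a single bond.

As drawn, from left to right, this step is a hetero-Diels-Alder reaction of a diene with a heterodienophile.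

The forecaster reasoned that the methoxy group on C2 would make C9 the most nucleophilic end of the ring and would lower the barrier. It argued that the benzyl group on C3 would leave the carbonyl unactivated and that a carbonyl should be a poorer partner than an alkene. For the overall energy, the forecaster expected the new sigma bonds and the second oxygen on C6 to help. It expected the loss of the ring's aromatic character and the bridged shape of the product to work against them.

The setting, unless another is named: electronic energy, ωB97M-V/def2-TZVP//B3LYP-D3(BJ)/def2-SVP, the gas phase, with a barrier measured from the separated molecules. The calculation gives a barrier of 18.1 kcal/mol at ωB97M-V/def2-TZVP//B3LYP-D3(BJ)/def2-SVP in the gas phase, in electronic energy, above the separated molecules. On the climb itself, the blind forecast of 27.0 kcal/mol for the barrier in electronic energy above the separated molecules at ωB97M-V/def2-TZVP//B3LYP-D3(BJ)/def2-SVP in the gas phase was 8.9 kcal/mol too high.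

A chemist planning a reaction rarely stops at bare electronic energy. With zero-point energy comes a barrier of 20.2 kcal/mol at ωB97M-V/def2-TZVP//B3LYP-D3(BJ)/def2-SVP in the gas phase, in electronic energy with zero-point energy, above the separated molecules. The enthalpy of activation is the heat content of the saddle point minus that of the separated molecules, with zero-point and thermal motion counted in. That quantity comes out as a barrier of 19.3 kcal/mol at ωB97M-V/def2-TZVP//B3LYP-D3(BJ)/def2-SVP in the gas phase, in enthalpy, above the separated molecules. Harmonic free energy brings a barrier of 34.6 kcal/mol at ωB97M-V/def2-TZVP//B3LYP-D3(BJ)/def2-SVP in the gas phase, in free energy (harmonic, 1 atm), above the separated molecules. Low modes treated after Grimme bring a barrier of 34.9 kcal/mol at ωB97M-V/def2-TZVP//B3LYP-D3(BJ)/def2-SVP in the gas phase, in free energy (low modes after Grimme, 1 atm), above the separated molecules. A change of standard state leaves the harmonic treatment with a barrier of 32.7 kcal/mol at ωB97M-V/def2-TZVP//B3LYP-D3(BJ)/def2-SVP in the gas phase, in free energy (harmonic, 1 M), above the separated molecules. The treatment after Grimme then stands at a barrier of 33.0 kcal/mol at ωB97M-V/def2-TZVP//B3LYP-D3(BJ)/def2-SVP in the gas phase, in free energy (low modes after Grimme, 1 M), above the separated molecules.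

Now the level of theory, with the geometries kept. One set of structures, the saddle point and the minima on both sides as optimised at B3LYP-D3(BJ)/def2-SVP, gives a barrier in electronic energy above the separated molecules in the gas phase of 15.5 kcal/mol at B3LYP-D3(BJ)/def2-SVP, 19.7 kcal/mol at B3LYP-D3(BJ)/def2-TZVP, 15.2 kcal/mol at PBE0-D3(BJ)/def2-TZVP and 18.1 kcal/mol at ωB97M-V/def2-TZVP. Set against the level of the geometry, from B3LYP-D3(BJ)/def2-SVP to B3LYP-D3(BJ)/def2-TZVP//B3LYP-D3(BJ)/def2-SVP the barrier, counted from the separated molecules, rises by 4.2 kcal/mol; both barriers are in electronic energy in the gas phase. For the other functional, from B3LYP-D3(BJ)/def2-SVP to PBE0-D3(BJ)/def2-TZVP//B3LYP-D3(BJ)/def2-SVP the barrier, counted from the separated molecules, moves by 0.3 kcal/mol: the two values count as about the same; both barriers are in electronic energy in the gas phase.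

The step ends with a -6.2 kcal/mol reaction energy at ωB97M-V/def2-TZVP//B3LYP-D3(BJ)/def2-SVP in the gas phase, in electronic energy, between the separate, relaxed molecules of the two sides. The blind forecast of -9.0 kcal/mol for the reaction energy in electronic energy between the separate, relaxed molecules of the two sides at ωB97M-V/def2-TZVP//B3LYP-D3(BJ)/def2-SVP in the gas phase was 2.8 kcal/mol too low. The path carries a -1.7 kcal/mol reaction energy at ωB97M-V/def2-TZVP//B3LYP-D3(BJ)/def2-SVP in the gas phase, in electronic energy, between the minima at the two ends of the path. The same two minima show a 4.6 kcal/mol reaction energy at B3LYP-D3(BJ)/def2-SVP in the gas phase, in electronic energy, between the minima at the two ends of the path.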